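Start with what sits on the reacting atoms in this drawing: `[cH:1]1[cH:9][cH:7][n:10][n:5][cH:2]1.CS[CH:11]=[CH2:3]>>CS[C@@H:11]1[C@H:2]2[CH:1]=[CH:9][C@H:7]([N:10]=[N:5]2)[CH2:3]1`. What do you see on the alkene? C11 carries the methylthio group through its sulfur, and C3 is a bare methylene end. And in the six-membered ring? C2 and C7 each carry one hydrogen, and each stands next to a ring nitrogen, C2 beside N5 and C7 beside N10. The two nitrogens are bonded to each other, so the ring runs C2, N5, N10, C7, then C9 and C1.

Which bonds change? Two new bonds form, C7-C3 and C2-C11, and C3-C11 drops to a single bond. In the product as drawn, N10-N5 and C1-C9 are double bonds, and the two carbons of the former alkene bridge C2 and C7. As drawn, from left to right, this step is a Diels-Alder reaction of an azine with an alkene or allene.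

What does it cost to reach the saddle point, and how far does that number differ from level to level? What energy separates the two sides? The saddle point and the minima on both sides were optimised at B3LYP-D3(BJ)/def2-SVP, and every other level you meet here is a single point on those geometries. Here the level is B3LYP-D3(BJ)/def2-SVP in the gas phase, energies are told in electronic energy and a barrier is measured from the separated molecules, save where something else is named.

Take the change of level before the barriers themselves. What happens when you leave the geometry's own level? From B3LYP-D3(BJ)/def2-SVP to B3LYP/6-31G(d)//B3LYP-D3(BJ)/def2-SVP the barrier, counted from the separated molecules, rises by 9.3 kcal/mol; both barriers are in electronic energy in the gas phase. Now the other single-point level: from B3LYP-D3(BJ)/def2-SVP to ωB97X-D/6-311+G(d,p)//B3LYP-D3(BJ)/def2-SVP the barrier, counted from the separated molecules, rises by 4.2 kcal/mol; both barriers are in electronic energy in the gas phase.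

And the barriers themselves? One set of structures, the saddle point and the minima on both sides as optimised at B3LYP-D3(BJ)/def2-SVP, gives a barrier in electronic energy above the separated molecules in the gas phase of 24.7 kcal/mol at B3LYP-D3(BJ)/def2-SVP, 34.0 kcal/mol at B3LYP/6-31G(d) and 28.9 kcal/mol at ωB97X-D/6-311+G(d,p).

Now compare the two sides of the reaction, with the relaxed molecules on each. The calculation gives a reaction energy of -6.6 kcal/mol between the separate, relaxed molecules of the two sides, in electronic energy at B3LYP-D3(BJ)/def2-SVP in the gas phase. Next, on the same structures, comes a reaction energy of 1.3 kcal/mol between the separate, relaxed molecules of the two sides, in electronic energy at B3LYP/6-31G(d)//B3LYP-D3(BJ)/def2-SVP in the gas phase. The third level brings a reaction energy of -9.7 kcal/mol between the separate, relaxed molecules of the two sides, in electronic energy at ωB97X-D/6-311+G(d,p)//B3LYP-D3(BJ)/def2-SVP in the gas phase.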